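The bonds that have to be made and broken can be read from the labels of `FC(F)(F)c1cccc[n:2]1.CC(C)[C:6](=[O:4])[O:9][OH:7]>>FC(F)(F)c1cccc[n+:2]1[O-:7].CC(C)[C:6]([OH:4])=[O:9]`: N2-O7 and H7-O4 form, O7-H7 and O7-O9 break. As drawn, from left to right, this step is an oxidation of a pyridine at nitrogen to its N-oxide by a peracid.

In the six-membered ring of `FC(F)(F)c1cccc[n:2]1`, N2 carries no oxygen, and the trifluoromethyl group stands on the ring carbon next to it. The ring and that group are drawn alike on both sides of the arrow. In `CC(C)[C:6](=[O:4])[O:9][OH:7]`, O7 carries H7 and is joined to O9, while O9 and O4 both sit on C6, which also bears an isopropyl group. O7 ends up on N2 alone, where the product is drawn with a formal positive charge on nitrogen and a formal negative charge on oxygen. H7 ends up on O4. In the acid that remains, O9-C6 rises to a double bond and C6-O4 drops to a single bond, so the two oxygens on C6 have traded roles.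

The saddle point of this step and the minima on both sides were optimised at B3LYP-D3(BJ)/def2-SVP, and every other level below is a single point on those geometries. How high does the saddle point stand above the separated molecules at the geometry's own level? What does that barrier become at each of the other levels? What part does the dispersion term play in it? And what reaction energy does each level assign?

Unless the sentence names something else, read every energy as electronic energy at B3LYP-D3(BJ)/def2-SVP in the gas phase and every barrier as measured from the separated molecules.

Begin with the shifts. For the opening single point, in electronic energy in the gas phase, the change from B3LYP-D3(BJ)/def2-SVP to B3LYP/6-31G(d)//B3LYP-D3(BJ)/def2-SVP raises the barrier, counted from the separated molecules, by 3.6 kcal/mol. The dispersion term has its own entry: at B3LYP-D3(BJ)/def2-SVP, in electronic energy, the D3(BJ) dispersion term lowers the barrier, counted from the separated molecules, by 3.8 kcal/mol. A further functional comes next, on the basis set of the geometry's own level: in electronic energy in the gas phase, the change from B3LYP-D3(BJ)/def2-SVP to PBE0-D3(BJ)/def2-SVP//B3LYP-D3(BJ)/def2-SVP raises the barrier, counted from the separated molecules, by 3.4 kcal/mol. Keeping that functional and changing the basis set, in electronic energy in the gas phase, the change from B3LYP-D3(BJ)/def2-SVP to PBE0-D3(BJ)/def2-TZVP//B3LYP-D3(BJ)/def2-SVP raises the barrier, counted from the separated molecules, by 6.7 kcal/mol. For the last of the single points, in electronic energy in the gas phase, the change from B3LYP-D3(BJ)/def2-SVP to ωB97X-D/def2-SVP//B3LYP-D3(BJ)/def2-SVP raises the barrier, counted from the separated molecules, by 8.7 kcal/mol.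

Now the barriers themselves. On the geometries optimised at B3LYP-D3(BJ)/def2-SVP, the saddle point's and those of the minima on both sides, the barrier in electronic energy above the separated molecules in the gas phase comes to 16.8 kcal/mol at B3LYP-D3(BJ)/def2-SVP, 20.4 kcal/mol at B3LYP/6-31G(d), 20.6 kcal/mol at B3LYP/def2-SVP, 20.2 kcal/mol at PBE0-D3(BJ)/def2-SVP, 23.5 kcal/mol at PBE0-D3(BJ)/def2-TZVP and 25.5 kcal/mol at ωB97X-D/def2-SVP.

The reaction energies remain, in the same order of levels. At the geometry's own level, the step carries a reaction energy of -22.3 kcal/mol at B3LYP-D3(BJ)/def2-SVP in the gas phase, in electronic energy, between the separate, relaxed molecules of the two sides. The next two single points assign it a reaction energy of -18.4 kcal/mol at B3LYP/6-31G(d)//B3LYP-D3(BJ)/def2-SVP in the gas phase, in electronic energy, between the separate, relaxed molecules of the two sides and a reaction energy of -21.7 kcal/mol at B3LYP/def2-SVP//B3LYP-D3(BJ)/def2-SVP in the gas phase, in electronic energy, between the separate, relaxed molecules of the two sides. Then come a reaction energy of -24.3 kcal/mol at PBE0-D3(BJ)/def2-SVP//B3LYP-D3(BJ)/def2-SVP in the gas phase, in electronic energy, between the separate, relaxed molecules of the two sides and a reaction energy of -21.5 kcal/mol at PBE0-D3(BJ)/def2-TZVP//B3LYP-D3(BJ)/def2-SVP in the gas phase, in electronic energy, between the separate, relaxed molecules of the two sides. The last single point assigns a reaction energy of -22.2 kcal/mol at ωB97X-D/def2-SVP//B3LYP-D3(BJ)/def2-SVP in the gas phase, in electronic energy, between the separate, relaxed molecules of the two sides.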